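`C/[N:3]=[C:7](\c1ccccc1Cl)[N:2]=[N+:5]=[N-:1]`

A: Take the groups on the reacting atoms as drawn. N3 carries a methyl group. C7 carries a chlorophenyl ring with its chlorine in the ortho position. C7 also bears N2, where the azide chain runs on through N5 to N1.

B: And the step itself?

A: It runs `C/[N:3]=[C:7](\c1ccccc1Cl)[N:2]=[N+:5]=[N-:1]>>C[n:3]1[c:7](-c2ccccc2Cl)[n:2][n:5][n:1]1`. As drawn, from left to right, this step is an azide-tetrazole ring closure.

B: Which bond is new?

A: N3-N1 forms. The product carries a five-membered ring.

B: What would one expect from the structures alone?

A: The forecaster reasoned that the lone pair of N3 would attack N1 in an in-plane closure. It judged the ring on C7 a spectator that would change little. It thought the methyl on N3 would help slightly. It assumed that the terminal nitrogen would be a modest electrophile.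

B: And the energy balance?

A: The forecaster reasoned that a tetrazole ring would be gained in exchange for the azide and imine pi bonds. It expected a release of energy, though the stabilised azide should hold that release back.

B: Now the climb. How high is it?

A: What follows is electronic energy at ωB97M-V/def2-TZVP on geometries from B3LYP-D3(BJ)/def2-SVP in the gas phase wherever nothing else is named, with each barrier counted from the reactant at its lowest located minimum. The calculation finds a barrier in electronic energy above the reactant at its lowest located minimum at ωB97M-V/def2-TZVP//B3LYP-D3(BJ)/def2-SVP in the gas phase that comes to 14.2 kcal/mol. The blind forecast of 18.0 kcal/mol for the barrier in electronic energy above the reactant at its lowest located minimum at ωB97M-V/def2-TZVP//B3LYP-D3(BJ)/def2-SVP in the gas phase lies 3.8 kcal/mol over the calculated value.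

B: Add the vibrations. What comes with the zero-point term?

A: That step brings a barrier in electronic energy with zero-point energy above the reactant at its lowest located minimum at ωB97M-V/def2-TZVP//B3LYP-D3(BJ)/def2-SVP in the gas phase that comes to 13.7 kcal/mol.

B: Enthalpy?

A: Next stands a barrier in enthalpy above the reactant at its lowest located minimum at ωB97M-V/def2-TZVP//B3LYP-D3(BJ)/def2-SVP in the gas phase that comes to 13.2 kcal/mol.

B: And free energy?

A: Here we have a barrier in free energy (harmonic, 1 atm) above the reactant at its lowest located minimum at ωB97M-V/def2-TZVP//B3LYP-D3(BJ)/def2-SVP in the gas phase that comes to 14.5 kcal/mol. Treating the vibrations differently gives a barrier in free energy (low modes after Grimme, 1 atm) above the reactant at its lowest located minimum at ωB97M-V/def2-TZVP//B3LYP-D3(BJ)/def2-SVP in the gas phase that comes to 14.3 kcal/mol.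

B: What does the standard state stand for?

A: A standard state is the fixed pressure or, for a dissolved species, the fixed concentration at which each species enters a free energy.

B: So what happens on changing it?

A: The harmonic route has a barrier in free energy (harmonic, 1 M) above the reactant at its lowest located minimum at ωB97M-V/def2-TZVP//B3LYP-D3(BJ)/def2-SVP in the gas phase that comes to 14.5 kcal/mol. The other route has a barrier in free energy (low modes after Grimme, 1 M) above the reactant at its lowest located minimum at ωB97M-V/def2-TZVP//B3LYP-D3(BJ)/def2-SVP in the gas phase that comes to 14.3 kcal/mol.

B: From where else can the count begin?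

A: The minimum at the reactant end of the path is a starting point of its own. Counting from there yields a barrier in electronic energy above the minimum at the reactant end of the path at ωB97M-V/def2-TZVP//B3LYP-D3(BJ)/def2-SVP in the gas phase that comes to 14.2 kcal/mol.

B: Where does the step lead?

A: The path ends at `Cn1nnnc1-c1ccccc1Cl`. The step has a reaction energy of -23.3 kcal/mol in electronic energy between the minima at the two ends of the path at ωB97M-V/def2-TZVP//B3LYP-D3(BJ)/def2-SVP in the gas phase. The two sides show a reaction energy of -23.3 kcal/mol in electronic energy between the separate, relaxed molecules of the two sides at ωB97M-V/def2-TZVP//B3LYP-D3(BJ)/def2-SVP in the gas phase. The path also shows a reaction energy of -17.6 kcal/mol in electronic energy between the minima at the two ends of the path at B3LYP-D3(BJ)/def2-SVP in the gas phase. The blind forecast of -16.0 kcal/mol for the reaction energy in electronic energy between the separate, relaxed molecules of the two sides at ωB97M-V/def2-TZVP//B3LYP-D3(BJ)/def2-SVP in the gas phase lies 7.3 kcal/mol over the calculated value.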